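A forecaster was given structures and no calculated numbers: the two molecules, the product, the bonds that change, the level and the medium were in view, while every energy and every distance stayed hidden. The drawn step is `O=c1o[cH:4][cH:3][cH:6][cH:2]1.C/[CH:9]=[CH:7]/C=O>>C[C@@H:9]1[C@@H:2]2C(=O)O[C@@H:4]([CH:3]=[CH:6]2)[C@H:7]1C=O`. The step drawn here, read from left to right, is a Diels-Alder reaction of a 2-pyrone with an alkene. Partner A is `O=c1[cH:2][cH:6][cH:3][cH:4]o1`, which bears C2, C3, C4 and C6, and partner B is `C/[CH:9]=[CH:7]/C=O`, which bears C7 and C9.

The ring of partner A has six atoms, one of them oxygen. In that ring C4 stands next to the ring oxygen and C2 next to the carbonyl carbon. In partner B, C9 carries the methyl group and C7 carries the aldehyde group. Two bonds form, C2-C9 and C4-C7. C6-C3 rises to a double bond, C2-C6 and C3-C4 drop to single bonds, and C9-C7 drops to a single bond. In the product the ring oxygen and the carbonyl carbon remain as a bridge between C2 and C4.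

The forecaster mistakenly reasoned that C4 would be the most electron-rich end of the diene, activated by the ring oxygen; in fact that oxygen makes the far end, C2, the more electron-rich one. It thought that C9 would be the most electron-poor carbon of partner B. From its mistaken view of the diene, the forecaster judged the pairing mismatched, with C4 bound for C7 and C2 bound for C9, though this is in fact the matched pairing. It reasoned that the ring would also have to surrender some stabilization. It expected the methyl group on C9 to hamper the approach as well. On these three counts the barrier from the encounter complex was expected to lie above that of a simple diene with an unsubstituted enal. The forecaster expected C2-C9 to be the longer contact, given the methyl group on C9 and a C2 that, on the same mistaken view of the diene, it took for the weakly nucleophilic end. It expected C4-C7 to be the tighter contact, helped by the supposedly electron-rich C4 and by C7, which it treated as unsubstituted, though C7 in fact carries the aldehyde group. The forecaster concluded that both contacts would stay above a full bond, and that the transition state would be central.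

The calculation locates a transition state with a single imaginary frequency of 453i cm-1. The path has a single stage. The transition state is s-cis: the oxygen of the non-reacting carbonyl group on C7 lies on the same side of its bond to C7 as the double bond C9-C7.

At the methyl-bearing carbon, the optimised structure has a C2-C9 distance of 2.11 Å at the transition state. The forecast of 2.32 Å for C2-C9 turned out 0.21 Å too long. The contact at the carbon bearing the aldehyde group comes out as a C4-C7 distance of 2.24 Å. The forecast of 2.14 Å for C4-C7 turned out 0.10 Å too short, which counts as a hit. C4-C7 at the transition state, 2.24 Å, is longer than C2-C9, 2.11 Å. The guess that C2-C9 would be the longer contact and C4-C7 the tighter one did not hold. For comparison, the path ends with a C2-C9 distance of 1.57 Å at the product end of the path and a C4-C7 distance of 1.56 Å.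

How far have the bonds come? The bond orders are of Wiberg's kind, in the IAO basis and the charges are IAO charges, at B3LYP-D3(BJ)/def2-SVP. The forming bonds carry a C2-C9 bond order of 0.45 at the transition state and a C4-C7 bond order of 0.35. Inside the ring of partner A the transition state shows a C6-C3 bond order of 1.52, a C2-C6 bond order of 1.30 and a C3-C4 bond order of 1.33. Partner B contributes a C9-C7 bond order of 1.34. C2-C9 has covered 47% of the way to its product bond order, and C4-C7 has covered 37% of the way to its product bond order. On average the two forming bonds stand at 42% of their change in bond order. The blind forecast that the transition state would be central holds: the transition state is central.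

The energies remain. The level is ωB97M-V/def2-TZVP//B3LYP-D3(BJ)/def2-SVP in the gas phase, the energies are given in electronic energy and a barrier is counted from the complex of the two partners, unless something else is named. Between the frontier orbitals of the two partners, the gap from the HOMO of partner A to the LUMO of partner B at B3LYP-D3(BJ)/def2-SVP, 4.9 eV, and the gap from the HOMO of partner B to the LUMO of partner A at B3LYP-D3(BJ)/def2-SVP, 5.0 eV, are about the same. Across the whole step the path has a -20.6 kcal/mol reaction energy between the minima at the two ends of the path, in electronic energy at ωB97M-V/def2-TZVP//B3LYP-D3(BJ)/def2-SVP in the gas phase. For the cost of reshaping the partners, the 23.4 kcal/mol of electronic energy to distort partner A, the 15.5 kcal/mol of electronic energy to distort partner B and the electronic interaction energy of -24.6 kcal/mol between them add up to the barrier of 14.3 kcal/mol in electronic energy above the separated molecules at B3LYP-D3(BJ)/def2-SVP in the gas phase. The climb from the complex comes out as a 24.1 kcal/mol barrier above the complex of the two partners, in electronic energy at ωB97M-V/def2-TZVP//B3LYP-D3(BJ)/def2-SVP in the gas phase. The blind forecast of 25.0 kcal/mol for the barrier in electronic energy above the complex of the two partners at ωB97M-V/def2-TZVP//B3LYP-D3(BJ)/def2-SVP in the gas phase turned out 0.9 kcal/mol too high, which counts as a hit.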